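How high is the barrier for `Cc1cc[c:1]([N:7]=[N+:5]=[N-:8])[n:2]c1>>Cc1cc[c:1]2[n:7][n:5][n:8][n:2]2c1`, and how far along is the transition state?

The forecaster thought that the lone pair on N2 would add to the terminal azide nitrogen N8 while the azide chain bent over the ring.

Before we follow that thought, let us look at what the drawing shows. The left side is a pyridine ring with a methyl group on one carbon and an azide chain on C1, the carbon next to the ring nitrogen N2. The chain runs N7, N5, N8, and N7 is the atom joined to C1. On the right N8 is bonded to N2, and N2-N8 is the one bond that forms as drawn. The product has a five-membered ring fused to the six-membered ring. As drawn, from left to right, this step is an azide-tetrazole ring closure.

Now back to the forecast. The forecaster judged that N2 and N8 would be a reasonably matched pair. It reasoned that the methyl group should make the lone pair on N2 slightly more available. The methyl group would then lower the barrier marginally and would leave the character of the step unchanged. The forecaster pictured the azide chain noticeably bent at the transition state. The pyridine ring should still be close to its reactant geometry at that point. The forecaster concluded that the transition state should sit near the middle of the path. It guessed a value for the forming N2-N8 contact at that point. The forecaster reasoned that closures of this type should be slow enough for both forms to coexist. From that it guessed a value for the barrier.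

Let us now take the calculation one question at a time, beginning with the height of the climb. One convention comes before any energy: barriers are counted from the minimum at the reactant end of the path; unless something else is named they are given in free energy (low modes after Grimme, 1 M), in the gas phase, at ωB97M-V/def2-TZVP//B3LYP-D3(BJ)/def2-SVP. For this step the calculation gives a barrier in free energy (low modes after Grimme, 1 M) above the minimum at the reactant end of the path at ωB97M-V/def2-TZVP//B3LYP-D3(BJ)/def2-SVP in the gas phase that comes to 20.1 kcal/mol. The blind forecast of 22.0 kcal/mol for the barrier in free energy (low modes after Grimme, 1 M) above the minimum at the reactant end of the path at ωB97M-V/def2-TZVP//B3LYP-D3(BJ)/def2-SVP in the gas phase came out 1.9 kcal/mol too high, which counts as a hit. Next comes a reaction energy of -3.1 kcal/mol in free energy (low modes after Grimme, 1 M) between the minima at the two ends of the path at ωB97M-V/def2-TZVP//B3LYP-D3(BJ)/def2-SVP in the gas phase.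

The next question is the saddle point itself. It carries a single imaginary frequency of 272i cm-1. Along the path the bonds change in one stage.

Now take the new bond. It settles at an N2-N8 distance of 1.35 Å at the product end of the path. Step back along the path and the same contact is an N2-N8 distance of 1.98 Å at the transition state. The forecast of 2.05 Å for N2-N8 came out 0.07 Å too long, which counts as a hit.

Charges and bond orders remain, with one more convention: charges are IAO charges and bond orders are Wiberg bond orders in the IAO basis, at B3LYP-D3(BJ)/def2-SVP. The computed charges begin with N2 with a charge of -0.31 e at the reactant end of the path and N2 with a charge of -0.18 e at the transition state. The terminal azide atom comes next, as N8 with a charge of -0.14 e at the reactant end of the path and N8 with a charge of -0.08 e at the transition state.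

Finally, how far has the bonding come at the saddle point? The optimised structure has a bond order of 0.45 for N2-N8, a bond order of 1.17 for C1-N7 and a bond order of 2.09 for N5-N8. N2-N8 has covered 36% of the way to its product bond order. The blind forecast that the transition state would be central does not hold: the transition state is early.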